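The step is drawn as `[H]/[N:5]=[N:6]\[C:4](=C)[C:1](C)=O>>C=[C:4]=[N:6][NH:5][C:1](C)=O`. On the left, C4 bears three groups: a methylene end joined by a carbon-carbon double bond, an acetyl group joined through C1, and a diazene unit joined through N6. C1 is the carbonyl carbon of that acetyl group, and beyond C4 it carries a methyl group and a doubly bonded oxygen. N6 is doubly bonded to N5, and N5 bears one hydrogen and nothing else beyond N6. Four atoms take part in the bond changes of this step, C1, C4, N6 and N5: two carbons and two nitrogens. By its class are meant the steps of two public data sets, computed anew, that share its pattern of bonds formed, broken and changed in order between the same elements. Across the step, C1-N5 forms and C1-C4 breaks, so the acetyl group leaves C4 and ends on N5. Along the chain between them, C4-N6 rises to a double bond and N6-N5 drops to a single bond. At the saddle point the reacting atoms form a ring of four atoms, in the order C1, C4, N6, N5. The methyl group and the oxygen stay on C1, the methylene end stays on C4, and the hydrogen stays on N5; no bond to hydrogen is made or lost. New in the product is a cumulated unit running from the methylene carbon through C4 to N6, a ketenimine, with two double bonds at C4 and no other group there, and an amide-type link at N5, which now bears the acetyl group beside its hydrogen. Electronic energies in the gas phase, barriers from the minimum at the reactant end of the path; both levels on geometries from B3LYP-D3(BJ)/def2-SVP. 76.6 kcal/mol at M06-2X/def2-TZVP, 77.9 kcal/mol at ωB97M-V/def2-TZVP: this step's barrier moves by +1.3 kcal/mol between the two. In its class, 30 steps computed alike, the same change comes to -0.2 kcal/mol in the median and to between -0.7 kcal/mol and +0.5 kcal/mol in eight of ten: this step lies over the upper end of that span. Between M06-2X/def2-TZVP and ωB97M-V/def2-TZVP the class's median move is small, -0.2 kcal/mol: on a next step of this class computed alike it is the allowance that counts: 0.7 kcal/mol around the barrier at M06-2X/def2-TZVP with the median added, as in eight of ten or more of these steps. For this step the sum did not come within the allowance: 76.4 kcal/mol, 1.5 kcal/mol from its barrier at ωB97M-V/def2-TZVP; without the median added the miss is 1.3 kcal/mol; this step is itself among the 30 steps counted.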